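`CC(C)(C)O[C@H:2]1[CH:3]=[CH:7][C:5]1=O>>CC(C)(C)O/[CH:2]=[CH:3]/[CH:7]=[C:5]=O`

`O=[C:5]1[CH:7]=[CH:3][C@H:2]1c1cccnc1>>O=[C:5]=[CH:7]/[CH:3]=[CH:2]/c1cccnc1`

The two reactions drawn here belong to one class: read from left to right, each is an electrocyclic ring opening of a cyclobutenone to a vinylketene.

The single change between the two structures is the group on C2: the tert-butoxy member carries a tert-butoxy group there, attached through its oxygen, and the 3-pyridyl member carries a 3-pyridyl ring, attached through a ring carbon. Everything else in the two drawings is identical. Each reactant is a four-membered ring of the carbon atoms C2, C3, C7 and C5, closed by the C5-C2 single bond. C5 bears the ketone oxygen, C3 and C7 are joined by the ring's double bond, and C2 is a stereocentre that carries a hydrogen beside its group. In both members the C5-C2 bond breaks, and no bond forms between atoms that were unbonded. In the drawn products, C3-C2 rises to a double bond, C5-C7 rises to a double bond, and C7-C3 drops to a single bond. The varied group stands directly on an atom that loses a bond, at one end of the breaking bond; C5 lies at the other end. Each product is an open chain running from C2 through C3 and C7 to C5, with the varied group on C2 and a ketene unit at C5.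

The zero of both barriers is the reactant at its lowest located minimum; the barriers are given in electronic energy, all of them at B3LYP-D3(BJ)/def2-SVP; two barriers that lie 1.0 kcal/mol or less apart count as too close to call; both media use one set of geometries, optimised in the gas phase.

In the gas phase the barrier is 20.2 kcal/mol for the tert-butoxy member and 18.7 kcal/mol for the 3-pyridyl member; the gap is 1.5 kcal/mol, and the lower barrier is the 3-pyridyl member's.

For the tert-butoxy member the barrier in a conductor-like polarizable continuum model of acetonitrile is 21.1 kcal/mol, for the 3-pyridyl member it is 19.9 kcal/mol: the 3-pyridyl member has the lower barrier, by 1.2 kcal/mol.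

The tert-butoxy member's barrier moves by +0.9 kcal/mol from the gas phase to the conductor-like model of acetonitrile, the 3-pyridyl member's by +1.2 kcal/mol; with its sign, as the 3-pyridyl member's barrier less the tert-butoxy member's, the gap reads -1.5 kcal/mol and then -1.2 kcal/mol: a move of 0.3 kcal/mol.

Over 350 counted pairs, made of 307 reactions of this class, 1.4 kcal/mol is the median size of a barrier's move and 0.4 kcal/mol that of a gap's; eight of ten gaps move by 0.7 kcal/mol or less; the order that is called in the gas phase, in 237 pairs, stands in the conductor-like model of acetonitrile in 213, is turned round in none and is too close to call in 24; this pair is one of those counted.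

For a further pair of this class, the gap in the gas phase carries over to the conductor-like model of acetonitrile as it is, within 0.7 kcal/mol in eight cases of ten; a barrier by itself moves by 1.4 kcal/mol in the median, at least twice as far as a gap (0.4 kcal/mol); the 0.7 kcal/mol comes from the spread of the gaps' moves and says nothing of the error of the continuum model.

Worked on this pair: a move of 0.3 kcal/mol, within the allowance of 0.7 kcal/mol; and the order stands: the lower barrier is the 3-pyridyl member's in the gas phase and in the conductor-like model of acetonitrile.

How often such an estimate holds was counted on some computed cases of the class; for further cases it may hold less often.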